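The carbons of the bonds to be made and broken carry their atom labels in `C[C:9]([C:3](=O)[CH:1](C)[CH3:5])=[CH2:8]>>C[CH:1]=[CH2:5].C[C:9](=[C:3]=O)[CH3:8]`: C8-H5 forms, while C5-H5 and C1-C3 break. This step is classed by the bonds that change in it: a carbon-hydrogen bond forms, a carbon-carbon bond breaks, a carbon-hydrogen bond breaks, two carbon-carbon single bonds become double bonds and a carbon-carbon double bond becomes a single bond; the other members are steps that start from one molecule, taken from two public data sets and computed anew, that share this pattern. The class takes in which changing bonds share an atom and leaves out all else in a structure; in size the members go up to 10 non-hydrogen atoms. The reactant, `[CH2:8]=[C:9](C)[C:3](=O)[CH:1](C)[CH3:5]`, is an open-chain ketone with C3 as its carbonyl carbon. On one side C3 is joined to C1, a carbon that bears one hydrogen, a methyl group and C5, itself a methyl group that holds H5 among its three hydrogens. On the other side C3 is joined to C9, which bears a methyl group of its own and a double bond to the terminal methylene carbon C8. At the saddle point the reacting atoms C1, C3, C9, C8, H5 and C5 form a ring of six atoms. Two molecules leave the step. Propene, `[CH2:5]=[CH:1]C`, has its new double bond in C1-C5, with C1 bearing one hydrogen and a methyl group and C5 bearing two hydrogens. Dimethylketene, `C[C:9]([CH3:8])=[C:3]=O`, has its new double bond in C3-C9, with C3 bearing the oxygen and C9 alone. C9-C8 drops to a single bond, and C8 is now a methyl group on C9. Counted from the minimum at the reactant end of the path: electronic energies, gas phase, geometries from B3LYP-D3(BJ)/def2-SVP throughout. +6.8 kcal/mol: by so much this step's barrier moves from B3LYP-D3(BJ)/def2-SVP, 60.1 kcal/mol, to ωB97M-V/def2-TZVP, 66.9 kcal/mol. That move has a median of +6.9 kcal/mol in its class (50 steps computed alike) and runs from +5.2 kcal/mol to +10.1 kcal/mol in eight of ten: this step lies inside that span. The rule to carry over to a next step of this class computed alike: barrier at B3LYP-D3(BJ)/def2-SVP plus the class's median gives the barrier at ωB97M-V/def2-TZVP, within 3.2 kcal/mol for eight of ten or more of the steps counted. With nothing added this step's barrier at B3LYP-D3(BJ)/def2-SVP lies 6.8 kcal/mol from the one at ωB97M-V/def2-TZVP; the class's median brings it to 67.0 kcal/mol, which is 0.1 kcal/mol off: within the allowance. The 50 steps counted include this step.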